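`C[C:6](C)=[C:2](O)/[C:3](N)=[CH:4]\N`

Two methyl groups sit on C6, a hydroxyl group on C2, an amino group on C3, and an amino group and one hydrogen on C4 of the open-chain reactant `CC(C)=C(O)/C(N)=C\N`, which is drawn in the reaction `C[C:6](C)=[C:2](O)/[C:3](N)=[CH:4]\N>>C[C:6]1(C)[C:2](O)=[C:3](N)[C@H:4]1N`. The steps of one class all share one pattern of changing bonds between the same elements; in this step a carbon-carbon bond forms, a carbon-carbon single bond becomes a double bond and two carbon-carbon double bonds become single bonds; the members are steps that start from one molecule, taken from a public data set and computed anew. The class takes in which changing bonds share an atom and leaves out all else in a structure; in size the members go up to 10 non-hydrogen atoms. The reactant is a diene: C6 and C2 share one double bond, C3 and C4 share the other, and a single bond joins C2 to C3. Across the C3-C4 double bond, the amino group on C4 is drawn on the same side as C2. The four reacting carbons make up an open chain with C6 and C4 at its ends. C6-C4 forms and links these two ends. C2-C6 drops to a single bond, C3-C4 drops to a single bond, and C2-C3 rises to a double bond. At the saddle point the reacting atoms form a ring of four atoms. The product `C[C:6]1(C)[C:2](O)=[C:3](N)[C@H:4]1N` holds a new four-membered carbon ring, in which C6 bears the two methyl groups, C4 is a stereocentre bearing its amino group and hydrogen, and the new C2-C3 double bond bears the hydroxyl group on C2 and the amino group on C3. Electronic energies in the gas phase, barriers from the minimum at the reactant end of the path; both levels on geometries from B3LYP-D3(BJ)/def2-SVP. At M06-2X/def2-TZVP this step's barrier is 53.0 kcal/mol, at ωB97M-V/def2-TZVP 51.2 kcal/mol: a move by -1.8 kcal/mol. Eight of ten of the 388 steps of its class computed alike show a move between -1.9 kcal/mol and -1.1 kcal/mol, with a median of -1.5 kcal/mol: this step lies inside that span. For a next step of this class computed alike, add the class's median to its barrier at M06-2X/def2-TZVP and allow 0.4 kcal/mol either way for the barrier at ωB97M-V/def2-TZVP: eight of ten or more of the counted steps lay inside. Left as it stands, this step's 53.0 kcal/mol at M06-2X/def2-TZVP lies 1.8 kcal/mol from its barrier at ωB97M-V/def2-TZVP; once the median is added the distance is 0.3 kcal/mol (the sum: 51.5 kcal/mol): within the allowance. The 388 steps counted include this step.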